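The forecaster could see the two drawn structures, the labels on the reacting atoms and the bonds that change. It could see no energy, no length and no bond order from the calculation.

What do the structures say? The open chain `C/[CH:2]=[C:9](C)/[CH:3]=[CH:7]\N` carries four reacting carbons in a row: C2, C9, C3 and C7. C2 bears a methyl group, C9 another, and C7 the amino group. In `C[CH:2]1[CH:7](N)[CH:3]=[C:9]1C` the two ends of this row are joined, so a ring of four carbons closes. C7-C2 forms. C9-C2 drops to a single bond, C9-C3 rises to a double bond, and C3-C7 drops to a single bond. Nothing breaks.

How high would the barrier be? The forecaster reasoned that the closure to a four-membered ring would cost energy overall, and that the barrier should therefore be high. It thought the amino group on C7 and the methyl groups might ease the pairing of the two ends a little. It expected the methyl group on C2 to get in the way as the ends approach, and that this would roughly cancel the help.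

How long would the new bond be at the saddle point? The forecaster expected C7-C2 to lie about midway between a finished single bond and a mere contact.

Where on the path would the transition state lie? The forecaster reasoned that a product above the reactant should give a transition state that looks like the ring, so it guessed late.

Now the calculation, geometry before energy. According to it, the path runs in one stage. The saddle point shows C7-C2 measuring 2.23 Å at the transition state, and the closed ring has C7-C2 measuring 1.60 Å at the product end of the path.

How far have the bonds changed there? A word on terms: by bond order is meant the Wiberg bond order in the IAO basis, by charge the IAO charge, at B3LYP-D3(BJ)/def2-SVP. The calculation gives a C7-C2 bond order of 0.49 at the transition state, and C7-C2 has covered 49% of the way to its product bond order. Along the old chain it finds a C9-C2 bond order of 1.30, a C9-C3 bond order of 1.56 and a C3-C7 bond order of 1.27.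

What of the energies? A convention is needed: energies are given in electronic energy at ωB97M-V/def2-TZVP//B3LYP-D3(BJ)/def2-SVP in the gas phase, unless something else is named, and a barrier is counted from the minimum at the reactant end of the path. The calculation gives a reaction energy of 9.6 kcal/mol in electronic energy between the minima at the two ends of the path at ωB97M-V/def2-TZVP//B3LYP-D3(BJ)/def2-SVP in the gas phase. For the climb it gives a 49.9 kcal/mol barrier in electronic energy above the minimum at the reactant end of the path at ωB97M-V/def2-TZVP//B3LYP-D3(BJ)/def2-SVP in the gas phase.

The verdicts come guess by guess. On the length: the blind forecast of 2.15 Å for C7-C2 at the transition state came out 0.08 Å too short, which counts as a hit. On the height: the blind forecast of 40.0 kcal/mol for the barrier in electronic energy above the minimum at the reactant end of the path at ωB97M-V/def2-TZVP//B3LYP-D3(BJ)/def2-SVP in the gas phase came out 9.9 kcal/mol too low. On the place of the saddle point: the blind forecast that the transition state would be late does not hold: this is a central transition state.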